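`c1ccc([C:3]#[N+:8][S-:6])cc1.c1cc([C:9]#[CH:5])co1`

C3-C9 and S6-C5 are the bonds to look for in `c1ccc([C:3]#[N+:8][S-:6])cc1.c1cc([C:9]#[CH:5])co1>>c1ccc(-[c:3]2[n:8][s:6][cH:5][c:9]2-c2ccoc2)cc1`. The step drawn here, read from left to right, is a 1,3-dipolar cycloaddition of a nitrile sulfide to an alkyne. The nitrile sulfide is `[S-:6][N+:8]#[C:3]c1ccccc1`: a phenyl group stands on C3, C3 is triply bonded to N8, N8 carries the formal positive charge, and S6, bonded to N8, carries the formal negative charge. The terminal alkyne is `[CH:5]#[C:9]c1ccoc1`: C9 carries a furan ring, bonded at a ring carbon that has no bond to the ring oxygen, and C5 carries a hydrogen. C3-C9 forms between the carbon end of the nitrile sulfide and the substituted alkyne carbon. S6-C5 forms between the sulfur end and the alkyne carbon that bears the hydrogen. In this drawing no atom leaves its partner, and nothing has to be broken outright. C3-N8 is a triple bond on the left and a bond of the new ring on the right, and the same goes for C9-C5. The product is `c1ccc(-[c:3]2[n:8][s:6][cH:5][c:9]2-c2ccoc2)cc1`, a five-membered ring made of C3, N8, S6, C5 and C9, and it carries no formal charges. The phenyl and furan rings stand on the neighbouring ring atoms C3 and C9, and the hydrogen of C5 stands next to S6. One level serves throughout, B3LYP-D3(BJ)/def2-SVP, and the energies are electronic; a barrier is counted from the separated molecules; every structure stays as optimised in the gas phase; a solvent model changes the energy alone. This step's barrier is 7.4 kcal/mol in the gas phase and 8.9 kcal/mol in a conductor-like polarizable continuum model of toluene; that makes a shift of +1.5 kcal/mol. In the class as counted, 413 steps, eight of ten shifts lie from +1.0 kcal/mol to +2.0 kcal/mol, around a median of +1.3 kcal/mol; this step, itself counted, lies within that span. For a further step that belongs to this class, add 1.3 kcal/mol to the value in the gas phase, and the result estimates that step's barrier in the conductor-like model of toluene; the margin on that is 0.7 kcal/mol, the farthest that the span runs from its median; that margin is on the change of medium alone; with 0.7 kcal/mol of margin on 1.3 kcal/mol, eight cases of ten share the sign of the shift, while its size runs from +1.0 kcal/mol to +2.0 kcal/mol. Worked through for this step, 7.4 kcal/mol plus 1.3 kcal/mol equals 8.7 kcal/mol; the barrier computed in the conductor-like model of toluene is 8.9 kcal/mol, and that leaves 0.2 kcal/mol, inside the margin; the barrier in the gas phase, left as it is, lies 1.5 kcal/mol from the value computed in the conductor-like model of toluene.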